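I start with what is drawn: `O=C[C:3]([CH:9]=[CH2:5])=[CH2:8].Brc1ccc(C[CH:7]=[O:6])cc1>>O=C[C:3]1=[CH:9][CH2:5][O:6][C@@H:7](Cc2ccc(Br)cc2)[CH2:8]1`. The formyl group sits on C3. C3 is no end of a new bond. It stands next to C8, and C8 is a reacting atom. C9 stands between C3 and C5. Two bonds form, C8-C7 and C5-O6. The ring of the product has six atoms.

Now the one change. I take out the formyl group and put a bromine on C3: `[CH2:5]=[CH:9][C:3](=[CH2:8])Br`. The aldehyde `O=CCc1ccc(Br)cc1` stays as it is. The new group keeps the same seat next to C8.

What would one expect from these structures? The forecaster reasoned that an aldehyde would need extra electron density at C8. The forecaster thought that bromine on C3 would push density into the diene and enrich C8. It expected the formyl group to pull density out and drain C8. The forecaster concluded that the bromo member would have the lower barrier. It guessed a size for that gap as well.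

The level is ωB97M-V/def2-TZVP//B3LYP-D3(BJ)/def2-SVP in the gas phase, the energies are given in electronic energy and a barrier is counted from the separated molecules, unless something else is named. On the order of the two members, the blind forecast that the bromo member would have the lower barrier does not hold: the barrier in electronic energy above the separated molecules at ωB97M-V/def2-TZVP//B3LYP-D3(BJ)/def2-SVP in the gas phase for the formyl member, 21.6 kcal/mol, is lower than that for the bromo member, 23.4 kcal/mol. The blind forecast of 4.0 kcal/mol for the gap by which the bromo member would lie below the other, both barriers taken in electronic energy above the separated molecules at ωB97M-V/def2-TZVP//B3LYP-D3(BJ)/def2-SVP in the gas phase, came out 5.8 kcal/mol too large. Member against member, the barrier in electronic energy above the separated molecules at ωB97M-V/def2-TZVP//B3LYP-D3(BJ)/def2-SVP in the gas phase of the formyl member lies 1.8 kcal/mol below that of the bromo member.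

I commit to that and go to the transition states. The group stands next to C8. The next bond I ask about is C8-C7. C8-C7 at the transition state of the bromo member, 2.08 Å, is longer than that bond at the transition state of the formyl member, 2.01 Å. Now the other new bond, C5-O6. C5-O6 at the transition state of the formyl member, 2.09 Å, is longer than that bond at the transition state of the bromo member, 2.01 Å.

How far has each bond come? The bond orders are of Wiberg's kind, in the IAO basis, at B3LYP-D3(BJ)/def2-SVP. The two members are about the same in the share of its change in bond order that C8-C7 has made and the share of its change in bond order that C5-O6 has made, all at the transition state. Inside the formyl member I can set the two new bonds against each other. At the transition state of the formyl member, C5-O6 is less advanced than C8-C7. Where does the saddle point sit on the path? The transition state is central in both members.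

Now the end of the step. The reaction energy in electronic energy between the separate, relaxed molecules of the two sides at ωB97M-V/def2-TZVP//B3LYP-D3(BJ)/def2-SVP in the gas phase for the bromo member, -30.2 kcal/mol, is higher than that for the formyl member, -33.4 kcal/mol. One more pair of barriers stands to be read. The barrier in electronic energy above the separated molecules at B3LYP-D3(BJ)/def2-SVP in the gas phase for the bromo member, 17.2 kcal/mol, is higher than that for the formyl member, 14.7 kcal/mol.

Does the barrier go along with the C8-C7 distance at the transition state?

In this pair the lower barrier in electronic energy above the separated molecules at ωB97M-V/def2-TZVP//B3LYP-D3(BJ)/def2-SVP in the gas phase goes with the shorter C8-C7 distance at the transition state.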